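I start from the drawing: `N#C[C:5]1=[C:4](c2cccc(F)c2)[C@H:7]2O[C@@H:6]1[CH:1]=[CH:2]2>>N#C[c:5]1[c:4](-c2cccc(F)c2)[cH:7]o[cH:6]1.[CH:2]#[CH:1]`. The cyano group sits on C5. The fluorophenyl ring sits on C4. C4 and C5 are joined by a double bond. C4 is bonded to C7, and C5 is bonded to C6. C6 and C7 each carry one hydrogen and share the bridging oxygen. C1 and C2 are joined by a double bond and carry only hydrogen. C2 sits on C7 and C1 sits on C6.

The step drawn here, read from left to right, is a retro-Diels-Alder loss of an alkyne from a 7-oxanorbornadiene to a furan.

Two bonds break as drawn, C7-C2 and C6-C1. C1 and C2 leave as acetylene. C4, C5, C6, C7 and the oxygen stay behind in the furan.

The forecaster reasoned that the cyano group would be the stronger perturbation. It reasoned that this group should draw electron density from C5 and so from C6-C1. It expected C6-C1 to stretch ahead of C7-C2. The forecaster judged the reaction to be roughly thermoneutral to mildly exothermic, and it expected a central transition state. The forecaster argued that the conjugating groups should stabilise the furan, so the barrier should be lower than for an unactivated case. It expected one smooth stage with no intermediate.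

I want the calculation now. The level is B3LYP-D3(BJ)/def2-SVP in the gas phase and the energies are given in electronic energy, unless something else is named; a barrier is counted from the minimum at the reactant end of the path. Bond orders are Wiberg bond orders in the IAO basis and charges are IAO charges.

I watch C7-C2 and C6-C1 along the path. 24% into the stretch of the path in which the bonds change, the electronic energy at B3LYP-D3(BJ)/def2-SVP in the gas phase stands at 24.6 kcal/mol above the minimum at the reactant end of the path; C7-C2 is 1.89 Å long (bond order 0.75), C6-C1 is 1.85 Å long (0.77).

Do C6-C1 and C7-C2 change one after the other? The blind forecast that C6-C1 would change before C7-C2 along the path does not hold: along the path C7-C2 and C6-C1 change together. Now each bond by its label. C7-C2 is half changed at 45% of the stretch of the path in which the bonds change, and C6-C1 is half changed at 46% of that stretch.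

How many stages does the path have? The blind forecast that the path would run in one stage holds: the path runs in one stage.

Where does the transition state lie? The transition state lies at 53% of the stretch of the path in which the bonds change. The blind forecast that the transition state would be central does not hold: judged by how far the bond changes have come at the transition state, 61% on average (under 40% early, over 60% late), the transition state is late; the per cent of the stretch says where it lies on the way, which is another measure.

How do C7-C2 and C6-C1 stand at the transition state? C7-C2 and C6-C1 are about equally far along at the transition state.

The climb comes out as a 43.2 kcal/mol barrier in electronic energy above the minimum at the reactant end of the path at ωB97M-V/def2-TZVP//B3LYP-D3(BJ)/def2-SVP in the gas phase. Next to that stands the path's own figure, a 39.6 kcal/mol barrier in electronic energy above the minimum at the reactant end of the path at B3LYP-D3(BJ)/def2-SVP in the gas phase. The blind forecast of 31.0 kcal/mol for the barrier in electronic energy above the minimum at the reactant end of the path at B3LYP-D3(BJ)/def2-SVP in the gas phase lies 8.6 kcal/mol under the calculated value.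

Beyond the saddle point I return to C7-C2 and C6-C1. 74% into the stretch of the path in which the bonds change, the electronic energy at B3LYP-D3(BJ)/def2-SVP in the gas phase stands at 34.1 kcal/mol above the minimum at the reactant end of the path; C7-C2 is 2.39 Å long (bond order 0.15), C6-C1 is 2.36 Å long (0.16).

At 74% of that stretch the path is not yet at its end: the energy there lies 19.5 kcal/mol above the minimum at the product end of the path. The calculation finds a 14.6 kcal/mol reaction energy in electronic energy between the minima at the two ends of the path at B3LYP-D3(BJ)/def2-SVP in the gas phase. The blind forecast of a roughly thermoneutral to mildly exothermic reaction does not hold at this level: between these minima the reaction is endothermic.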